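`C/[CH:5]=[CH:8]/[CH2:4][S:3][C:9]#[N:1]>>C[C@@H:5]([CH:8]=[CH2:4])[N:1]=[C:9]=[S:3]`

`Fc1ccccc1/[CH:5]=[CH:8]/[CH2:4][S:3][C:9]#[N:1]>>Fc1ccccc1[C@@H:5]([N:1]=[C:9]=[S:3])[CH:8]=[CH2:4]`

The two reactions shown share their class: either one, taken from left to right as drawn, is a [3,3]-sigmatropic rearrangement of an allylic cyanate or thiocyanate to an isocyanate or isothiocyanate.

What stays the same in both reactions is the labelled chain that runs from N1 through C9, S3, C4 and C8 to C5. On the left-hand side of each stands an allylic thiocyanate: S3 carries the cyano carbon C9 on one side and the methylene carbon C4 on the other, and C4 is joined to C8, which is double-bonded to C5. On the right-hand side of each stands an isothiocyanate with a terminal vinyl group. The right-hand side has a new bond, N1-C5, and the bond S3-C4 is gone. C4-C8 rises to a double bond, and C8-C5 drops to a single bond. C9-S3 rises to a double bond, and N1-C9, triple on the left-hand side, is double on the right-hand side. The one group that is changed stands on C5: a methyl group in the methyl member, a 2-fluorophenyl group in the 2-fluorophenyl member. On both sides of each reaction this group sits directly on C5, an atom whose bonds change. In the 2-fluorophenyl member, the fluorine sits on the ring carbon adjacent to the one bonded to C5.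

The reaction energies compared are electronic ones, from the single level B3LYP-D3(BJ)/def2-SVP; in the solvent model no structure is relaxed again: reactants and products stand as optimised in the gas phase; which member has the lower, that is the more negative, reaction energy is said only for differences above 1.0 kcal/mol; both reaction energies are defined alike: the difference between the reactant and the product, each at its lowest located minimum, with the left-hand side subtracted.

In the gas phase the methyl member shows a reaction energy of -10.2 kcal/mol, the 2-fluorophenyl member one of -6.0 kcal/mol: the methyl member is lower in reaction energy by 4.2 kcal/mol.

In a conductor-like polarizable continuum model of toluene the reaction energy of the methyl member is -8.9 kcal/mol and that of the 2-fluorophenyl member -4.3 kcal/mol: a difference of 4.6 kcal/mol, and the methyl member lies lower.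

The difference, the 2-fluorophenyl member's reaction energy less the methyl member's, is what a formal exchange would cost or give: the 2-fluorophenyl member's reaction forwards together with the methyl member's backwards.

The step from the gas phase to the conductor-like model of toluene changes the reaction energy of the methyl member by +1.3 kcal/mol and that of the 2-fluorophenyl member by +1.7 kcal/mol; the difference between the two changes by 0.4 kcal/mol, from +4.2 kcal/mol to +4.6 kcal/mol.

In this class, where 205 pairs of 147 reactions are counted, the median sizes are 1.5 kcal/mol for the shift of a reaction energy and 0.2 kcal/mol for the change of a difference; in eight pairs out of ten the change stays at 0.5 kcal/mol or less; for the 151 pairs that can be ranked in the gas phase, the ranking in the conductor-like model of toluene is the same in 143, reversed in none and too close to call in 8; this pair is part of that count.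

Looking ahead to the next pair of this class, carry the difference in the gas phase over unchanged; eight times out of ten the difference in the conductor-like model of toluene lies within 0.5 kcal/mol of that; of the 151 ranked pairs the ranking survives in 143; one reaction energy alone shifts by 1.5 kcal/mol in the median, at least double the 0.2 kcal/mol of a difference; whether the continuum model is right in itself, these counts do not say.

Held against that rule, this pair's difference changes by 0.4 kcal/mol, within the rule's 0.5 kcal/mol; the ranking is the same both times: the methyl member lies lower in the gas phase and in the conductor-like model of toluene.

How often such an estimate holds was counted on some computed cases of the class; for further cases it may hold less often.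

With the geometries unchanged, a better level, ωB97M-V/def2-TZVP, gives gas-phase reaction energies of -3.1 kcal/mol for the methyl member and -0.4 kcal/mol for the 2-fluorophenyl member. In toluene that makes +1.3 kcal/mol for the 2-fluorophenyl member, too near zero to call uphill or downhill.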